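Start with who sits where in `COC(=O)c1cccc([C:8]#[N+:4][S-:7])c1.Cl[C:6]#[CH:5]>>COC(=O)c1cccc(-[c:8]2[n:4][s:7][cH:5][c:6]2Cl)c1`. In the left-hand molecule C8 carries the benzene ring, and that ring has a methyl ester group meta to C8. C8 is triply bonded to N4, which bears the formal positive charge, and N4 is joined to S7, which bears the formal negative charge. In the alkyne, C6 carries the chlorine and C5 carries the hydrogen. Two bonds form, C8-C6 and S7-C5, so the aryl-bearing carbon ends up bonded to the chlorine-bearing carbon, and the hydrogen-bearing carbon ends up on sulfur. The product contains a five-membered ring of three carbons, one nitrogen and one sulfur.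

The step drawn here, read from left to right, is a 1,3-dipolar cycloaddition of a nitrile sulfide to an alkyne.

The saddle point and the minima on both sides were optimised at B3LYP-D3(BJ)/def2-SVP, and every other level in these notes is a single point on those geometries. Open questions for later me: how high is the barrier at the geometry's own level, what is the energy of the whole step, and how far do these two numbers differ from level to level?

Energies are given in electronic energy at B3LYP-D3(BJ)/def2-SVP in the gas phase, unless something else is named, and a barrier is counted from the separated molecules. For the saddle point, the calculation gives a barrier in electronic energy above the separated molecules at B3LYP-D3(BJ)/def2-SVP in the gas phase that comes to 8.2 kcal/mol. Between the two ends of the step it finds a reaction energy of -84.5 kcal/mol in electronic energy between the separate, relaxed molecules of the two sides at B3LYP-D3(BJ)/def2-SVP in the gas phase.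

Now a different functional on the same geometries, with the basis set kept. How high is the saddle point here? The answer is a barrier in electronic energy above the separated molecules at PBE0-D3(BJ)/def2-SVP//B3LYP-D3(BJ)/def2-SVP in the gas phase that comes to 8.0 kcal/mol. The two ends of the step come with a reaction energy of -94.5 kcal/mol in electronic energy between the separate, relaxed molecules of the two sides at PBE0-D3(BJ)/def2-SVP//B3LYP-D3(BJ)/def2-SVP in the gas phase. Set against B3LYP-D3(BJ)/def2-SVP, PBE0-D3(BJ)/def2-SVP//B3LYP-D3(BJ)/def2-SVP moves the barrier, counted from the separated molecules, by 0.2 kcal/mol, which counts as about the same, both in electronic energy in the gas phase.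

Next the basis set changes. For the saddle point there is a barrier in electronic energy above the separated molecules at PBE0-D3(BJ)/def2-TZVP//B3LYP-D3(BJ)/def2-SVP in the gas phase that comes to 10.0 kcal/mol. The step as a whole has a reaction energy of -93.8 kcal/mol in electronic energy between the separate, relaxed molecules of the two sides at PBE0-D3(BJ)/def2-TZVP//B3LYP-D3(BJ)/def2-SVP in the gas phase. Set against B3LYP-D3(BJ)/def2-SVP, PBE0-D3(BJ)/def2-TZVP//B3LYP-D3(BJ)/def2-SVP raises the barrier, counted from the separated molecules, by 1.8 kcal/mol, both in electronic energy in the gas phase.

Then the third functional, with its two basis sets in turn. What about the saddle point at this pair of settings? It comes with a barrier in electronic energy above the separated molecules at M06-2X/6-31G(d)//B3LYP-D3(BJ)/def2-SVP in the gas phase that comes to 12.8 kcal/mol. The ends of the step stand at a reaction energy of -87.3 kcal/mol in electronic energy between the separate, relaxed molecules of the two sides at M06-2X/6-31G(d)//B3LYP-D3(BJ)/def2-SVP in the gas phase. Set against B3LYP-D3(BJ)/def2-SVP, M06-2X/6-31G(d)//B3LYP-D3(BJ)/def2-SVP raises the barrier, counted from the separated molecules, by 4.6 kcal/mol, both in electronic energy in the gas phase.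

Last on the list is the other basis set. Here the saddle point has a barrier in electronic energy above the separated molecules at M06-2X/6-311+G(d,p)//B3LYP-D3(BJ)/def2-SVP in the gas phase that comes to 12.6 kcal/mol. The whole step carries a reaction energy of -84.0 kcal/mol in electronic energy between the separate, relaxed molecules of the two sides at M06-2X/6-311+G(d,p)//B3LYP-D3(BJ)/def2-SVP in the gas phase. Set against B3LYP-D3(BJ)/def2-SVP, M06-2X/6-311+G(d,p)//B3LYP-D3(BJ)/def2-SVP raises the barrier, counted from the separated molecules, by 4.5 kcal/mol, both in electronic energy in the gas phase.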